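Read from the structures, the reaction as drawn is `C[C:2]1=[C:9](F)[N:4](C)[C:6](=[O:1])[C:8]1=O>>C[C:2](/[C:9](F)=[N:4]/C)=[C:8]=O.[C-:6]#[O+:1]`. The reactant is a single ring of five atoms: C2, C9, N4, C6 and C8 in that order, with C8 bonded back to C2. A methyl group sits on C2 and another on N4. Fluorine sits on C9. C6 carries O1 as a carbonyl oxygen, and C8 carries a carbonyl oxygen of its own, which bears no label. The one carbon-carbon double bond of the ring joins C2 and C9.

As drawn, from left to right, this step is a loss of carbon monoxide from a pyrrole-2,3-dione to an imidoylketene.

Which bonds break? N4-C6 breaks and C6-C8 breaks. These are the two bonds that tie C6 into the ring. C6 departs with O1 and ends as `[C-]#[O+]`. No bond appears between atoms that were unbonded in the reactant. Every other change in the step is a change of order on a bond already drawn.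

What stands next to the two breaking bonds? On the side of N4 sit its methyl group and C9, which bears the fluorine. On the side of C8 sit its carbonyl oxygen and C2, which bears the other methyl group. C6 itself carries nothing beyond O1.

What becomes of the atoms that stay behind? The ring is gone, and an open chain remains, `C/[N:4]=[C:9](\F)[C:2](C)=[C:8]=O`, running from N4 through C9 and C2 to C8. N4-C9 rises to a double bond, and N4 keeps its methyl group. C2-C9 drops to a single bond, and C9 keeps its fluorine. C8-C2 rises to a double bond, and C8 keeps its oxygen. C2, C8 and that oxygen so make up the ketene end of the chain, with a methyl group on C2, while N4 and C9 make up the imidoyl part. C6-O1, drawn as a double bond in the reactant, is drawn as a triple bond in the departing molecule.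

Where do formal charges appear in the drawings? The reactant and the imidoylketene carry none. In `[C-:6]#[O+:1]` a negative charge stands on C6 and a positive charge on O1.

A bond's progress is the share made of its change in Wiberg bond order from end to end of the path; the energies, electronic, in the gas phase, at B3LYP-D3(BJ)/def2-SVP, count from the minimum at the reactant end of the path. 40.6 kcal/mol up to the saddle point, +30.8 kcal/mol from end to end of the path. The saddle point has N4-C6 at 2.14 Å (bond order 0.28) and C6-C8 at 2.17 Å (bond order 0.30).

At the saddle point the two breaking bonds have come 71% of their way on the mean; its class, 49 steps computed alike, has a median of 75%, with eight of ten from 71% to 78%: this step lies at the lower edge of that span. Halved at the median of their reaction energies, +39.7 kcal/mol, these steps show a median of 73% at the saddle points of the less uphill half and of 75% in the other half: in this class the bonds have come less far at the saddle points of the less uphill steps; this step is of the less uphill half. Over 87 classes computed alike the classes' saddle points lie at a median of 27% in the most downhill third of the classes, by their median reaction energies (-107.9 kcal/mol to -31.5 kcal/mol), of 39% in the middle third and of 51% in the third at the uphill end (-9.5 kcal/mol to +39.7 kcal/mol); this step's class, at +39.7 kcal/mol, stands in the last third; for related steps textbooks know this direction, the more downhill the earlier the saddle point, as the Hammond postulate. On the same geometries the more reliable ωB97M-V/def2-TZVP gives this step a reaction energy of +22.5 kcal/mol. At ωB97M-V/def2-TZVP the median reaction energy for this step's class would be about +31 kcal/mol in place of +39.7 kcal/mol.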